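`COC(=O)C[S@:1](=[O:3])[S:9][CH:7](C)C`

The bonds that have to be made and broken lie among H7, O3, C7, S9 and S1 in `COC(=O)C[S@:1](=[O:3])[S:9][CH:7](C)C>>COC(=O)C[S:1][OH:3].C[C:7](C)=[S:9]`.

The step drawn here, read from left to right, is a syn elimination of a thiosulfinate over five centres, giving a thiocarbonyl compound and a sulfenic acid.

Which bonds are new and which are gone? H7-O3 is the new bond on the product side. H7-C7 and S9-S1 are gone from it. H7 passes from C7 to O3, and the loss of S9-S1 parts the two product molecules.

What becomes of the links between atoms that stay joined? C7-S9 rises to a double bond. S1-O3 drops to a single bond.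

What stands on the left? The one reactant is `COC(=O)C[S@:1](=[O:3])[S:9][CH:7](C)C`. Its S1 carries O3, S9 and a methylene carbon, and that methylene bears a methyl ester group. S1 is drawn as a stereocentre. S9 carries C7, and C7 bears two methyl groups and H7.

What stands on the right? The sulfenic acid is `COC(=O)C[S:1][OH:3]`, in which S1 keeps the methylene carbon and O3 now carries the former H7. S1 has lost its stereo mark in this drawing. The thiocarbonyl compound is `C[C:7](C)=[S:9]`, built from C7, S9 and the two methyl groups.

A reaction energy is the difference between the separate, relaxed molecules of the two sides; the geometries come from B3LYP-D3(BJ)/def2-SVP and stay the same at both levels; the energies are electronic, in the gas phase.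

For this step the calculation gives a reaction energy of 10.7 kcal/mol at M06-2X/def2-TZVP and of 12.3 kcal/mol at ωB97M-V/def2-TZVP; that is a shift of +1.6 kcal/mol.

Among the 96 steps counted for this class, the median shift is +1.5 kcal/mol, with eight of ten between +0.9 kcal/mol and +2.0 kcal/mol; this step, not one of those counted, lies inside that span.

On a further step of the class, add 1.5 kcal/mol to its reaction energy at M06-2X/def2-TZVP to estimate the one at ωB97M-V/def2-TZVP; 0.6 kcal/mol is the margin, as far as that span reaches from the median; the margin tells how well the one level can stand in for the other in this class, not how accurate either is.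

This step by the rule: 10.7 kcal/mol plus 1.5 kcal/mol comes to 12.2 kcal/mol; the value computed at ωB97M-V/def2-TZVP is 12.3 kcal/mol; the two values lie 0.1 kcal/mol apart, inside the margin; if the 1.5 kcal/mol is left out, the gap comes to 1.6 kcal/mol.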